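A: Take the ring first, `C[C:7]1=[CH:2][C:8](=O)[C@:6]1(C)F`: four carbons, with a carbonyl group at C8. C6, next to it, carries a methyl group and a fluorine. C7 carries the other methyl group, and C2, between C7 and C8, carries one hydrogen.

B: What does the step do to that ring?

A: As drawn, the step is `C[C:7]1=[CH:2][C:8](=O)[C@:6]1(C)F>>C/[C:7]([CH:2]=[C:8]=O)=[C:6](\C)F`.

B: Which bonds change?

A: C8-C6 breaks and the ring opens. C7-C6 rises to a double bond, C8-C2 rises to a double bond, and C2-C7 drops to a single bond. The fluorine and the methyl group stay on C6. The step drawn here, read from left to right, is an electrocyclic ring opening of a cyclobutenone to a vinylketene.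

B: At what level was the saddle point found?

A: The saddle point and the minima on both sides were optimised at B3LYP-D3(BJ)/def2-SVP in gas phase. Every other level here is a single point on those geometries.

B: Then three questions are open. How high is the barrier at each level? What is the energy balance between the two sides? And how far does each level stand from the geometry's own?

A: Unless something else is named, an energy here is an electronic energy at B3LYP-D3(BJ)/def2-SVP in the gas phase, and a barrier is counted from the reactant at its lowest located minimum. The saddle point carries a 34.9 kcal/mol barrier in electronic energy above the reactant at its lowest located minimum at B3LYP-D3(BJ)/def2-SVP in the gas phase. With another basis set, the calculation gives a 35.3 kcal/mol barrier in electronic energy above the reactant at its lowest located minimum at B3LYP-D3(BJ)/6-31G(d)//B3LYP-D3(BJ)/def2-SVP in the gas phase.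

B: And the remaining two levels?

A: Next comes a 36.8 kcal/mol barrier in electronic energy above the reactant at its lowest located minimum at PBE0-D3(BJ)/def2-TZVP//B3LYP-D3(BJ)/def2-SVP in the gas phase. The last level brings a 38.8 kcal/mol barrier in electronic energy above the reactant at its lowest located minimum at ωB97M-V/def2-TZVP//B3LYP-D3(BJ)/def2-SVP in the gas phase.

B: Now the two sides of the step.

A: The balance starts with a reaction energy of -3.6 kcal/mol in electronic energy between the separate, relaxed molecules of the two sides at B3LYP-D3(BJ)/def2-SVP in the gas phase. Next stands a reaction energy of -2.2 kcal/mol in electronic energy between the separate, relaxed molecules of the two sides at B3LYP-D3(BJ)/6-31G(d)//B3LYP-D3(BJ)/def2-SVP in the gas phase. Then comes a reaction energy of 0.2 kcal/mol in electronic energy between the separate, relaxed molecules of the two sides at PBE0-D3(BJ)/def2-TZVP//B3LYP-D3(BJ)/def2-SVP in the gas phase. The last entry is a reaction energy of 0.3 kcal/mol in electronic energy between the separate, relaxed molecules of the two sides at ωB97M-V/def2-TZVP//B3LYP-D3(BJ)/def2-SVP in the gas phase.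

B: Back to the saddle point. What separates each level from the geometry's own, in the same order?

A: Going from B3LYP-D3(BJ)/def2-SVP to B3LYP-D3(BJ)/6-31G(d)//B3LYP-D3(BJ)/def2-SVP, in electronic energy in the gas phase, moves the barrier, counted from the reactant at its lowest located minimum, by 0.4 kcal/mol, which counts as about the same. Going from B3LYP-D3(BJ)/def2-SVP to PBE0-D3(BJ)/def2-TZVP//B3LYP-D3(BJ)/def2-SVP, in electronic energy in the gas phase, raises the barrier, counted from the reactant at its lowest located minimum, by 1.9 kcal/mol.

B: And the last level?

A: Going from B3LYP-D3(BJ)/def2-SVP to ωB97M-V/def2-TZVP//B3LYP-D3(BJ)/def2-SVP, in electronic energy in the gas phase, raises the barrier, counted from the reactant at its lowest located minimum, by 3.9 kcal/mol.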